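Notes to self on this one. The forecaster saw the two structures, which bonds change, the level, the medium and what was asked. It saw no number of the calculation: no energy, no length, no bond order.

The reaction as drawn: `C[N+:5](=[CH2:7])[CH2-:3].C[C:9]#[C:2]C1OCCO1>>C[N:5]1[CH2:7][C:9](C)=[C:2](C2OCCO2)[CH2:3]1`. The step drawn here, read from left to right, is a 1,3-dipolar cycloaddition of an azomethine ylide to an alkyne. Partner A is `[CH2:7]=[N+:5]([CH2-:3])C`, which bears C3, N5 and C7, and partner B is `C[C:9]#[C:2]C1OCCO1`, which bears C2 and C9.

Reading the drawing: N5 carries a methyl group and stands between the two methylene ends, C3 and C7. Formally N5 bears the plus charge and C3 the minus charge. Partner B is an internal alkyne: C9 carries a methyl group, and C2 carries a five-membered ring with two oxygens. C7-C9 and C3-C2 are the two new bonds, so a five-membered ring closes through C3, N5, C7, C9 and C2. In the product C9-C2 is drawn as a double bond, and N5 is neutral, joined by single bonds to C3 and C7.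

From this the forecaster reasoned that the dipole was very reactive. The forecaster inferred a barrier above the complex from that reactivity and pictured an early transition state with both forming bonds still long. The forecaster judged that the two ylide ends were nearly equivalent. The forecaster reasoned that any difference between the forming bonds would come from the alkyne side. It thought that C9 with its methyl group would be the easier end to reach and that the ring on C2 would turn away from the incoming dipole. C7-C9 should then be the shorter forming bond at the transition state, with C3-C2 a little longer. The forecaster reasoned that the weak pull of the ring oxygens on C2 would leave this order unchanged.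

Now the calculation. Energies are given in electronic energy at ωB97M-V/def2-TZVP//B3LYP-D3(BJ)/def2-SVP in the gas phase and a barrier is counted from the complex of the two partners, unless something else is named. The frontier orbitals come first: partner A has the HOMO of partner A at -4.2 eV at B3LYP-D3(BJ)/def2-SVP and the LUMO of partner A at 0.0 eV at B3LYP-D3(BJ)/def2-SVP. Partner B has the HOMO of partner B at -7.0 eV at B3LYP-D3(BJ)/def2-SVP and the LUMO of partner B at 0.8 eV at B3LYP-D3(BJ)/def2-SVP. The gap from the HOMO of partner B to the LUMO of partner A at B3LYP-D3(BJ)/def2-SVP, 6.9 eV, is larger than the gap from the HOMO of partner A to the LUMO of partner B at B3LYP-D3(BJ)/def2-SVP, 5.1 eV.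

For the overall change the computed answer is a reaction energy of -82.6 kcal/mol between the minima at the two ends of the path, in electronic energy at ωB97M-V/def2-TZVP//B3LYP-D3(BJ)/def2-SVP in the gas phase. On the way there the path passes a barrier that comes to 4.7 kcal/mol above the complex of the two partners, in electronic energy at ωB97M-V/def2-TZVP//B3LYP-D3(BJ)/def2-SVP in the gas phase. The blind forecast of 11.0 kcal/mol for the barrier in electronic energy above the complex of the two partners at ωB97M-V/def2-TZVP//B3LYP-D3(BJ)/def2-SVP in the gas phase lies 6.3 kcal/mol over the calculated value.

Now the two forming bonds at the saddle point, taken one at a time. The product has a C7-C9 distance of 1.51 Å at the product end of the path, and the saddle point has a C7-C9 distance of 2.56 Å at the transition state. The forecast of 2.22 Å for C7-C9 is 0.34 Å shorter than the calculated value. For the other forming bond, the product has a C3-C2 distance of 1.51 Å at the product end of the path, and the saddle point has a C3-C2 distance of 2.50 Å at the transition state. The forecast of 2.32 Å for C3-C2 is 0.18 Å shorter than the calculated value. C7-C9 at the transition state, 2.56 Å, is longer than C3-C2, 2.50 Å. The forecast that C7-C9 would be the shorter forming bond does not hold.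

On to bond orders. Charges are IAO charges and bond orders are Wiberg bond orders in the IAO basis, at B3LYP-D3(BJ)/def2-SVP. The bond order of C7-C9 at the transition state, 0.18, and that of C3-C2, 0.18, are about the same. Within the partners, the saddle point has a C7-N5 bond order of 1.35 at the transition state, a C9-C2 bond order of 2.58 and an N5-C3 bond order of 1.36. The path has a single stage, and along the path C7-C9 and C3-C2 change together. The calculation also assigns a synchronicity of 1.00 at the transition state. The two forming bonds have made 18% of their change in bond order on average at the transition state. The blind forecast that the transition state would be early holds: the saddle point is early.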